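Start with the drawing: `S(=O)(/C=C(\CO)C[N:5]1CCC(CN=C=S)CC1)(=O)c1ccccc1.[CH2:4](C=C)[Br:7]>>C=C[CH2:4][N@+:5]1(C/C(=C/S(=O)(=O)c2ccccc2)CO)CC[C@H](CN=C=S)CC1.[Br-:7]`. N5 is the ring nitrogen of the substrate. It carries three carbons and no hydrogen, and one of those carbons is a methylene joined to an alkene carbon bearing a hydroxymethyl group; the other alkene carbon bears the phenylsulfonyl group. The isothiocyanate group hangs from a ring carbon through its own methylene and takes no part in the bonds that change. In the allyl bromide, C4 carries Br7 and is bonded to the carbon-carbon double bond. Between the two sides of the drawing, N5-C4 forms and C4-Br7 breaks in the same step. In the product the nitrogen carries four carbons and a positive charge, and bromide stands apart as an ion.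

The change drawn is a displacement of halide from an alkyl halide by a tertiary amine.

How high is the barrier, and which figure should I quote when one saddle point can be given in several kinds of energy and counted from more than one zero?

To fix the terms, the zero is the separate molecules, in gas-phase electronic energy, where nothing else is named. Both energies and geometries were obtained with OrbMol v2, a neural network potential.

On those terms this saddle point stands at a 26.1 kcal/mol barrier in electronic energy above the isolated molecules. One initial conformer underlies the barrier.

Now the kind of energy. The treatment after Grimme gives each vibration an entropy between that of a harmonic oscillator and that of a free rotor, closer to the rotor the softer the vibration, while zero-point energy and enthalpy stay harmonic. Free energy (low modes after Grimme, at 298 K and 1 atm) instead of electronic energy lifts the barrier from the separated molecules by 15.4 kcal/mol. The figure to quote for that kind is a 41.5 kcal/mol barrier in free energy above the separate molecules.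

Where does the count begin? The two partners need not be taken apart from each other. From the complex of both partners the electronic barrier is 7.2 kcal/mol higher than from the separated molecules. The same saddle point then stands at a 33.3 kcal/mol barrier in electronic energy above the complex of the two partners. In free energy it stands at a 35.4 kcal/mol barrier in free energy above the complex of the two partners. The potential aims to copy ωB97M-V in def2-TZVPD.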